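How high is the barrier of the step `CO[C@H:7]1[C:9](=O)[CH:4]=[C:2]1c1ccc(C(C)=O)cc1>>CO/[CH:7]=[C:2](/c1ccc(C(C)=O)cc1)[CH:4]=[C:9]=O`, and where on the path does its transition state stand?

The forecaster reasoned that the methoxy group on C7 should help the ring open. As drawn, from left to right, this step is an electrocyclic ring opening of a cyclobutenone to a vinylketene. As drawn, the reactant has a four-membered ring of C7, C9, C4 and C2. C9 carries the carbonyl oxygen, C7 carries the methoxy group and a hydrogen, and C2 carries the benzene ring, which bears the acetyl group para to C2. C2 and C4 share the ring double bond. In the product the ring is gone: C9-C7 breaks, C2-C7 rises to a double bond, C4-C2 drops to a single bond and C9-C4 rises to a double bond. C9 ends as the central carbon of the ketene, joined by double bonds to C4 and to oxygen.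

The forecaster argued that a lone pair on the methoxy oxygen would feed into the C9-C7 bond as it lengthens. That donation was expected to bring the barrier below that of a bare cyclobutenone. The forecaster thought that the aryl group on C2 would stabilize both ends of the path and shift the barrier only slightly. The barrier was thus expected to reflect a donor-assisted opening. The forecaster reasoned that opening the four-membered ring would be the main driving force. It expected the ketene product to offset part of that gain, so that the step would be mildly exothermic or close to thermoneutral in electronic energy. Such a balance should place the transition state near the middle of the path. The C9-C7 bond should by then be stretched past a normal single bond, yet it should still be short of full separation.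

Now to the calculation. Energies are given in electronic energy at ωB97M-V/def2-TZVP//B3LYP-D3(BJ)/def2-SVP in the gas phase, unless something else is named, and a barrier is counted from the minimum at the reactant end of the path. For this step the calculation gives a barrier of 37.3 kcal/mol in electronic energy above the minimum at the reactant end of the path at ωB97M-V/def2-TZVP//B3LYP-D3(BJ)/def2-SVP in the gas phase. The blind forecast of 24.0 kcal/mol for the barrier in electronic energy above the minimum at the reactant end of the path at ωB97M-V/def2-TZVP//B3LYP-D3(BJ)/def2-SVP in the gas phase was 13.3 kcal/mol too low. The step comes with a 3.2 kcal/mol reaction energy in electronic energy between the minima at the two ends of the path at ωB97M-V/def2-TZVP//B3LYP-D3(BJ)/def2-SVP in the gas phase. The path has a single stage.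

The breaking bond comes next. The optimised structures have C9-C7 measuring 1.58 Å at the reactant end of the path and C9-C7 measuring 2.11 Å at the transition state. The forecast of 2.12 Å for C9-C7 was 0.01 Å too long, which counts as a hit.

Charges are IAO charges and bond orders are Wiberg bond orders in the IAO basis, at B3LYP-D3(BJ)/def2-SVP. At the two ends of the breaking bond, the reactant has 0.34 e on C9 at the reactant end of the path and 0.03 e on C7. The transition state has 0.37 e on C9 at the transition state and -0.01 e on C7.

How far have the bonds come at that point? The transition state carries C9-C4 with a bond order of 1.35, C2-C7 with a bond order of 1.22 and C4-C2 with a bond order of 1.33. The breaking bond appears as C9-C7 with a bond order of 0.40. C9-C7 has made 56% of its change in bond order. The blind forecast that the transition state would be central holds: the transition state is central.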